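`C[Si](C)(C)[C-:3]([CH:2]=[CH2:6])[N+:8](C)=[CH2:9]>>C[Si](C)(C)[C:3]1=[CH:2][CH2:6][CH2:9][N:8]1C`

`CC(C)(C)[C-:3]([CH:2]=[CH2:6])[N+:8](C)=[CH2:9]>>CC(C)(C)[C:3]1=[CH:2][CH2:6][CH2:9][N:8]1C`

The two reactions shown share their class: either one, taken from left to right as drawn, is a 1,5-electrocyclisation of a C-vinyl azomethine ylide.

A single group separates the two structures: the trimethylsilyl member carries a trimethylsilyl group at the place where the tert-butyl member carries a tert-butyl group. That group stands on C3 on the left-hand side and on the right-hand side of each reaction. The left-hand side of either member is an open chain. C3 bears the formal negative charge and is bonded to N8 and to the vinyl unit C2 and C6. N8 bears the formal positive charge and a methyl group, and it is double-bonded to the methylene end C9. The right-hand side of either member is a neutral five-membered ring of C3, C2, C6, C9 and N8. C9-C6 is the new bond, and it closes that ring. No connection between atoms is gone. N8-C9 drops to a single bond, C2-C6 drops to a single bond, and C3-C2 rises to a double bond. Both formal charges are gone on the right-hand side. The changed group therefore stands directly on an atom whose bonds change, and in the ring that atom is bonded to N8.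

Structures are not part of the comparison: reactants and products are those optimised at B3LYP-D3(BJ)/def2-SVP for both levels; two reaction energies within 1.0 kcal/mol of each other are too close to call; otherwise the more negative one is named as the lower; what is compared throughout is the electronic reaction energy in the gas phase; right-hand side less left-hand side, taken between the reactant and the product, each at its lowest located minimum: that is either member's reaction energy.

The reaction energies at B3LYP/def2-SVP are -41.7 kcal/mol (the trimethylsilyl member) and -47.3 kcal/mol (the tert-butyl member): the tert-butyl member is lower in reaction energy by 5.6 kcal/mol.

At B3LYP-D3(BJ)/def2-SVP the reaction energy of the trimethylsilyl member is -41.0 kcal/mol and that of the tert-butyl member -46.7 kcal/mol; the tert-butyl member's reaction energy is the lower of the two, by 5.7 kcal/mol.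

The tert-butyl member's reaction energy less the trimethylsilyl member's equals the energy of an exchange on paper, in which the tert-butyl member's reaction runs forwards and the trimethylsilyl member's backwards.

The shifts from B3LYP/def2-SVP to B3LYP-D3(BJ)/def2-SVP are +0.7 kcal/mol (the trimethylsilyl member) and +0.6 kcal/mol (the tert-butyl member); the difference reads -5.6 kcal/mol at B3LYP/def2-SVP and -5.7 kcal/mol at B3LYP-D3(BJ)/def2-SVP and so changes by 0.1 kcal/mol.

For this class the count runs over 154 pairs, which draw on 112 reactions: a pair's difference changes by a median of 0.2 kcal/mol, against 0.6 kcal/mol for a reaction energy alone, both as sizes; in eight pairs out of ten the change is 0.8 kcal/mol or less; for the 129 pairs that can be ranked at B3LYP/def2-SVP, the ranking at B3LYP-D3(BJ)/def2-SVP is the same in 126, reversed in none and too close to call in 3; the pairs counted for the class include this pair.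

Given a further pair from this class, take the difference at B3LYP-D3(BJ)/def2-SVP to be its value at B3LYP/def2-SVP: within 0.8 kcal/mol of that value eight times out of ten; the ranking is kept in 126 of 129 ranked pairs; single reaction energies are shifted at least twice as much, 0.6 kcal/mol against 0.2 kcal/mol in the median; agreement between the two settings is counted; the accuracy of either level is a separate matter.

Carried over unchanged, this pair's difference would be off by 0.1 kcal/mol, within the 0.8 kcal/mol allowed; the tert-butyl member stays the lower member, at B3LYP/def2-SVP and at B3LYP-D3(BJ)/def2-SVP.

How often such an estimate holds was counted on some computed cases of the class; for further cases it may hold less often.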